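In `C[N:5]=[N+:3]=[N-:2].COB(OC)[C:1]#[CH:6]>>COB(OC)[c:1]1[n:2][n:3][n:5](C)[cH:6]1`, a methyl group sits on N5 of the azide and a boron atom bearing two methoxy groups sits on C1 of the alkyne, while C6, the other alkyne carbon, carries a hydrogen. As drawn, from left to right, this step is a 1,3-dipolar cycloaddition of an azide to an alkyne. The azide `C[N:5]=[N+:3]=[N-:2]` is a chain of three nitrogens, with N5 double-bonded to N3 and N3 double-bonded to N2; the central N3 has a formal positive charge and the terminal N2 a formal negative charge. The alkyne `COB(OC)[C:1]#[CH:6]` joins C1 and C6 by a triple bond. Two bonds form: N5-C6 joins the methyl-bearing nitrogen to the hydrogen-bearing carbon, and N2-C1 joins the terminal nitrogen to the boron-bearing carbon. The product `COB(OC)[c:1]1[n:2][n:3][n:5](C)[cH:6]1` carries a new five-membered ring of three nitrogens and two carbons in place of the triple bond and the charged azide chain, with boron on a ring carbon next to N2 and the methyl group on a ring nitrogen next to C6. Gas phase, electronic energies, barriers from the complex of the two partners; the geometries come from B3LYP-D3(BJ)/def2-SVP. This step's barrier is 18.7 kcal/mol at B3LYP/def2-SVP and 18.2 kcal/mol at B3LYP-D3(BJ)/def2-SVP: it moves by -0.5 kcal/mol. The class's own record, 34 steps computed alike: a median move of -1.1 kcal/mol, eight of ten from -2.0 kcal/mol to -0.1 kcal/mol: this step lies inside that span. For a next step computed alike expect the barrier at B3LYP-D3(BJ)/def2-SVP within 1.0 kcal/mol of its barrier at B3LYP/def2-SVP plus the class's median: in the class itself that held for eight of ten or more of the steps. If nothing is added, this step's barrier at B3LYP/def2-SVP is 0.5 kcal/mol off the one at B3LYP-D3(BJ)/def2-SVP; adding the median gives 17.6 kcal/mol and leaves 0.6 kcal/mol: within the allowance; on this step the median added makes the miss larger, not smaller. This step is itself among the 34 steps counted.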